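The forecaster pictured a six-membered ring that holds a nitrogen-nitrogen double bond and a carbon-carbon double bond. Let us put the step on the board: `C[C@@H:3]1[CH:2]=[C:7](OC(F)(F)F)[CH2:8][N:4]=[N:6]1>>C/[CH:3]=[CH:2]/[C:7](OC(F)(F)F)=[CH2:8].[N:4]#[N:6]`. As drawn, from left to right, this step is a retro-Diels-Alder loss of dinitrogen from a 3,6-dihydropyridazine to a diene.

We walk round the ring from C3, through C2, C7, C8, N4 and N6, and back to C3. C3 carries the methyl group, C7 carries the trifluoromethoxy group, and C8 is a methylene end. Two bonds break, C3-N6 and C8-N4, and the two nitrogens leave as one molecule. On the right of the arrow N4-N6 is a triple bond. C3-C2 rises to a double bond, C7-C8 rises to a double bond, and C2-C7 drops to a single bond.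

Now we follow the forecaster's line of thought. The forecaster expected a strong drive downhill from the stable triple bond of the leaving molecule and from the gain of conjugation in the diene. The forecaster reasoned that such a drive should put the transition state early on the path. The forecaster also expected the two breaking bonds to stretch unequally. The forecaster reasoned that C3 should support partial radical or allylic character with the help of its methyl group. C3-N6 was expected to be the longer bond. The forecaster pictured C8 as an unsubstituted methylene next to C7. The forecaster judged that the oxygen on C7 would help C8 only slightly. C8-N4 should therefore stretch less than C3-N6. The forecaster expected the loss of dinitrogen to be facile. The methyl group and the oxygen substituent should trim the barrier further.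

We turn to the height of the climb, and we fix our terms before any energy goes on the board: the level is ωB97M-V/def2-TZVP//B3LYP-D3(BJ)/def2-SVP in the gas phase and the energies are given in enthalpy, unless something else is named; a barrier is counted from the minimum at the reactant end of the path. For the loss of dinitrogen from the ring, the calculation gives a barrier in enthalpy above the minimum at the reactant end of the path at ωB97M-V/def2-TZVP//B3LYP-D3(BJ)/def2-SVP in the gas phase that comes to 9.4 kcal/mol. The blind forecast of 29.0 kcal/mol for the barrier in enthalpy above the minimum at the reactant end of the path at ωB97M-V/def2-TZVP//B3LYP-D3(BJ)/def2-SVP in the gas phase lies 19.6 kcal/mol over the calculated value. For the whole step we write down a reaction energy of -39.8 kcal/mol in enthalpy between the minima at the two ends of the path at ωB97M-V/def2-TZVP//B3LYP-D3(BJ)/def2-SVP in the gas phase.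

Next we go to the top of the climb and look at its geometry. The optimised structure carries a single imaginary frequency of 505i cm-1. Of the stretching of the two breaking bonds in the imaginary mode, C3-N6 makes up 48%.

We take the two breaking bonds one at a time. At the methyl end of the ring we find a C3-N6 distance of 1.52 Å at the reactant end of the path and a C3-N6 distance of 1.83 Å at the transition state. The forecast of 2.20 Å for C3-N6 is 0.37 Å longer than the calculated value. At the methylene end we find a C8-N4 distance of 1.51 Å at the reactant end of the path and a C8-N4 distance of 1.81 Å at the transition state. The forecast of 2.05 Å for C8-N4 is 0.24 Å longer than the calculated value.

Now a word on our bookkeeping for the electrons: the bond orders are of Wiberg's kind, in the IAO basis and the charges are IAO charges, at B3LYP-D3(BJ)/def2-SVP. The two breaking bonds show a C3-N6 bond order of 0.58 at the transition state and a C8-N4 bond order of 0.61. Between the departing nitrogens we see an N4-N6 bond order of 2.34. Along the four carbons stand a C3-C2 bond order of 1.26, a C7-C8 bond order of 1.24 and a C2-C7 bond order of 1.54.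

How do the two breaking bonds move relative to each other? The balance between them comes out as a synchronicity of 0.97 at the transition state, and along the path C3-N6 and C8-N4 change together. Along the path the bonds change in one stage.

Last on our board is the share of the journey these two bonds have covered. C3-N6 has made 38% of its change in bond order at the transition state, and C8-N4 has made 36% of its change in bond order. The two breaking bonds have made 37% of their change in bond order on average. The blind forecast that the transition state would be early holds: the transition state is early.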